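The bonds to be made in `C[C:5](C)=[N+:4]=[N-:9].CCC[C:1]#[C:3]C>>CCC[C:1]1=[C:3](C)[C:5](C)(C)[N:4]=[N:9]1` are C5-C3 and N9-C1. C5, with its two methyl groups, is joined to C3, the alkyne carbon that bears a methyl group. N9, the terminal nitrogen, is joined to C1, the alkyne carbon that bears the propyl group. C5-N4 drops to a single bond. C3-C1, a triple bond in `CC#CCCC`, stands as a double bond in `CCC[C:1]1=[C:3](C)[C:5](C)(C)[N:4]=[N:9]1`. The formal charges on N4 and N9 in `CC(C)=[N+]=[N-]` are gone from the drawn product, whose ring has five atoms.

The step drawn here, read from left to right, is a 1,3-dipolar cycloaddition of a diazo compound to an alkyne.

At the saddle point the reacting atoms form a ring of five atoms. That saddle point and the minima on both sides were optimised at B3LYP-D3(BJ)/def2-SVP, and each of the three other levels discussed here is a single point on those geometries. A barrier for this step is always a barrier at a stated level, and this discussion is confined to one saddle point; which level is right is a question it leaves open. How high does the saddle point lie at the level of its own geometry? What does going to each of the other levels do to that number?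

For all that comes, energies are given in electronic energy at B3LYP-D3(BJ)/def2-SVP in the gas phase and a barrier is counted from the separated molecules, unless something else is named. The shifts are taken up before the barriers themselves. The level to begin with is PBE0-D3(BJ)/def2-SVP, which has the same basis set as the geometry's own level. With B3LYP-D3(BJ)/def2-SVP as the reference, PBE0-D3(BJ)/def2-SVP//B3LYP-D3(BJ)/def2-SVP moves the barrier, counted from the separated molecules, by no more than 0.2 kcal/mol, in electronic energy in the gas phase: the two values count as about the same. The two remaining levels differ from the geometry's own in both the method's name and the basis set. With B3LYP-D3(BJ)/def2-SVP as the reference, ωB97X-D/def2-TZVP//B3LYP-D3(BJ)/def2-SVP gives a barrier, counted from the separated molecules, that is 5.0 kcal/mol higher, in electronic energy in the gas phase. For the remaining single point, with B3LYP-D3(BJ)/def2-SVP as the reference, M06-2X/6-311+G(d,p)//B3LYP-D3(BJ)/def2-SVP gives a barrier, counted from the separated molecules, that is 2.5 kcal/mol higher, in electronic energy in the gas phase.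

Now the barriers, in the same order of levels. The reference is a barrier that comes to 13.1 kcal/mol above the separated molecules, in electronic energy at B3LYP-D3(BJ)/def2-SVP in the gas phase. Beside it stands a barrier that comes to 12.9 kcal/mol above the separated molecules, in electronic energy at PBE0-D3(BJ)/def2-SVP//B3LYP-D3(BJ)/def2-SVP in the gas phase. Next comes a barrier that comes to 18.1 kcal/mol above the separated molecules, in electronic energy at ωB97X-D/def2-TZVP//B3LYP-D3(BJ)/def2-SVP in the gas phase. The series closes with a barrier that comes to 15.6 kcal/mol above the separated molecules, in electronic energy at M06-2X/6-311+G(d,p)//B3LYP-D3(BJ)/def2-SVP in the gas phase.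

What separates the two ends of the step, the relaxed molecules on the left and the drawn product on the right? The reference level gives a reaction energy of -55.5 kcal/mol between the separate, relaxed molecules of the two sides, in electronic energy at B3LYP-D3(BJ)/def2-SVP in the gas phase. The first single point has a reaction energy of -63.7 kcal/mol between the separate, relaxed molecules of the two sides, in electronic energy at PBE0-D3(BJ)/def2-SVP//B3LYP-D3(BJ)/def2-SVP in the gas phase. The second has a reaction energy of -57.6 kcal/mol between the separate, relaxed molecules of the two sides, in electronic energy at ωB97X-D/def2-TZVP//B3LYP-D3(BJ)/def2-SVP in the gas phase. The third has a reaction energy of -57.3 kcal/mol between the separate, relaxed molecules of the two sides, in electronic energy at M06-2X/6-311+G(d,p)//B3LYP-D3(BJ)/def2-SVP in the gas phase.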